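All four paths start from the same two molecules: the furan `N#C[c:5]1[cH:2][cH:3]o[cH:1]1`, with the cyano group on C5, and the thioketone `C[C:8](c1ncco1)=[S:7]`, where C8 carries a methyl group and an oxazole ring and is double-bonded to S7. C1 and C3 are the two furan carbons bonded to the ring oxygen. In every path C8 and S7 join these two carbons, two new bonds form, and the reacting atoms make a ring of six atoms at the transition state. Drawn on the product side, C8-S7 drops to a single bond, C5-C2 rises to a double bond, and C1-C5 and C2-C3 drop to single bonds.

The fork lies in which carbon takes which atom, and then in endo or exo. The endo sulfur opposite inner substituent path shows one way: `N#C[c:5]1[cH:2][cH:3]o[cH:1]1.C[C:8](c1ncco1)=[S:7]>>C[C@@:8]1(c2ncco2)[C@H:1]2O[C@H:3]([CH:2]=[C:5]2C#N)[S:7]1`. Here C1-C8 and C3-S7 form. The exo sulfur opposite inner substituent path makes the same two bonds and ends in `C[C@]1(c2ncco2)S[C@@H]2C=C(C#N)[C@H]1O2`. The endo sulfur near inner substituent path shows the other way: `N#C[c:5]1[cH:2][cH:3]o[cH:1]1.C[C:8](c1ncco1)=[S:7]>>C[C@@:8]1(c2ncco2)[C@H:3]2O[C@H:1]([C:5](C#N)=[CH:2]2)[S:7]1`. Here C3-C8 and C1-S7 form. The exo sulfur near inner substituent path makes those same two bonds and ends in `C[C@@]1(c2ncco2)S[C@@H]2O[C@H]1C=C2C#N`.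

Open questions for later me: how far have the new bonds come at each transition state, how evenly do they share that change, how high is each barrier, and do the four barriers separate?

The charges are IAO charges and the bond orders are of Wiberg's kind, in the IAO basis, at B3LYP-D3(BJ)/def2-SVP. Taking the paths in turn, the two forming bonds have made 49% of their change in bond order on average at the transition state of the endo sulfur opposite inner substituent path, and at the transition state of the endo sulfur opposite inner substituent path, C3-S7 and C1-C8 are about equally far along. For the exo partner, the two forming bonds have made 49% of their change in bond order on average at the transition state of the exo sulfur opposite inner substituent path, and at the transition state of the exo sulfur opposite inner substituent path, C3-S7 and C1-C8 are about equally far along. On to the near pair: the two forming bonds have made 51% of their change in bond order on average at the transition state of the endo sulfur near inner substituent path. Its exo member goes the same way in the notes: the two forming bonds have made 52% of their change in bond order on average at the transition state of the exo sulfur near inner substituent path. As for position on the path, the transition state is central in all four paths.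

Now the heights. Unless the sentence names something else, read every energy as electronic energy at ωB97M-V/def2-TZVP on geometries from B3LYP-D3(BJ)/def2-SVP in the gas phase and every barrier as measured from the separated molecules. The calculation gives a barrier of 11.1 kcal/mol in electronic energy above the separated molecules at ωB97M-V/def2-TZVP//B3LYP-D3(BJ)/def2-SVP in the gas phase on the endo sulfur opposite inner substituent path. Its exo partner has a barrier of 12.0 kcal/mol in electronic energy above the separated molecules at ωB97M-V/def2-TZVP//B3LYP-D3(BJ)/def2-SVP in the gas phase on the exo sulfur opposite inner substituent path. The third member comes to a barrier of 11.9 kcal/mol in electronic energy above the separated molecules at ωB97M-V/def2-TZVP//B3LYP-D3(BJ)/def2-SVP in the gas phase on the endo sulfur near inner substituent path. The fourth shows a barrier of 12.6 kcal/mol in electronic energy above the separated molecules at ωB97M-V/def2-TZVP//B3LYP-D3(BJ)/def2-SVP in the gas phase on the exo sulfur near inner substituent path.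

Setting the two endo paths side by side, the barrier in electronic energy above the separated molecules at ωB97M-V/def2-TZVP//B3LYP-D3(BJ)/def2-SVP in the gas phase of the endo sulfur opposite inner substituent path and that of the endo sulfur near inner substituent path lie 0.8 kcal/mol apart, which counts as about the same. The endo sulfur opposite inner substituent path and the endo sulfur near inner substituent path lie too close to name a winner. Then the two opposite paths: the barrier in electronic energy above the separated molecules at ωB97M-V/def2-TZVP//B3LYP-D3(BJ)/def2-SVP in the gas phase of the endo sulfur opposite inner substituent path and that of the exo sulfur opposite inner substituent path lie 0.9 kcal/mol apart, which counts as about the same. Across the set, from the endo sulfur opposite inner substituent path to the exo sulfur near inner substituent path the barrier in electronic energy above the separated molecules at ωB97M-V/def2-TZVP//B3LYP-D3(BJ)/def2-SVP in the gas phase goes up by 1.5 kcal/mol, from 11.1 kcal/mol to 12.6 kcal/mol. The spread comes to a range of 1.5 kcal/mol between the lowest and the highest value of the barrier in electronic energy above the separated molecules at ωB97M-V/def2-TZVP//B3LYP-D3(BJ)/def2-SVP in the gas phase in the series.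

What tells the transition states apart? How evenly do the two forming bonds share their change? In rising order of the synchronicity at the transition state: the endo sulfur near inner substituent path, 0.87, and the exo sulfur near inner substituent path, 0.88, about the same; the endo sulfur opposite inner substituent path, 0.99, and the exo sulfur opposite inner substituent path, 1.00, about the same. And the sulfur? In rising order of the charge on S7 at the transition state: the endo sulfur opposite inner substituent path, -0.05 e, and the exo sulfur opposite inner substituent path, -0.05 e, about the same; the endo sulfur near inner substituent path, -0.02 e, and the exo sulfur near inner substituent path, -0.02 e, about the same.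

Now the products. In rising order of the reaction energy in electronic energy between the separate, relaxed molecules of the two sides at ωB97M-V/def2-TZVP//B3LYP-D3(BJ)/def2-SVP in the gas phase: the endo sulfur near inner substituent path, -11.7 kcal/mol, and the endo sulfur opposite inner substituent path, -11.5 kcal/mol, and the exo sulfur opposite inner substituent path, -11.3 kcal/mol, about the same; the exo sulfur near inner substituent path, -10.2 kcal/mol.

Back to the two endo paths for a last check, on the level used for the geometries. There the opposite path has a barrier of 8.3 kcal/mol in electronic energy above the separated molecules at B3LYP-D3(BJ)/def2-SVP in the gas phase on the endo sulfur opposite inner substituent path. The near path has a barrier of 9.3 kcal/mol in electronic energy above the separated molecules at B3LYP-D3(BJ)/def2-SVP in the gas phase on the endo sulfur near inner substituent path.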